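How far apart do two kinds of calculation put the barrier of this step, and what do I allow for on the next one of its kind?

Read the groups at the reacting atoms straight off the drawing: `N#CC/C=[C:2]1/[CH2:6][C:9](=O)[O:7]1>>N#CCC=[C:2]=[O:7].O=[C:9]=[CH2:6]`. As drawn, from left to right, this step is a [2+2] cycloreversion of a 4-alkylidene beta-lactone to two ketenes.

The reactant, `N#CC/C=[C:2]1/[CH2:6][C:9](=O)[O:7]1`, is built on a four-membered ring of three carbons and one oxygen. Start at C2. It has ring bonds to C6 and O7, and its exocyclic double bond runs to a carbon that bears one hydrogen and a cyanomethyl group. That side chain is a methylene ending in the cyano group, and it stands outside the ring. Next to C2 lies C6, a ring methylene with two hydrogens and no other substituent, which links C2 to C9. C9 is the carbonyl carbon: it bears its exocyclic oxygen by a double bond and has ring bonds to C6 and O7. O7 is the ring oxygen, bridging C9 and C2, and it bears no group of its own. C9 and O7 form the ester link of the ring.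

Every ring atom takes part in the change. Two bonds break, C6-C2 and C9-O7, and these are the ring bonds opposite each other. C6-C9 rises to a double bond, and O7-C2 rises to a double bond. In `N#CCC=[C:2]=[O:7]`, C2 now bears O7 as a ketene oxygen, and its neighbouring carbon still carries the cyanomethyl group. In `[CH2:6]=[C:9]=O`, C6 is a methylene end double-bonded to C9, and C9 bears the carbonyl oxygen it had in the ring.

Both barriers are electronic energies in the gas phase, counted from the reactant at its lowest located minimum, on geometries from B3LYP-D3(BJ)/def2-SVP. This step's barrier is 46.3 kcal/mol at M06-2X/def2-TZVP and 46.5 kcal/mol at ωB97M-V/def2-TZVP: it moves by +0.2 kcal/mol. That move has a median of +0.5 kcal/mol in its class (55 steps computed alike) and runs from +0.1 kcal/mol to +1.0 kcal/mol in eight of ten: this step lies inside that span. The class's median move, +0.5 kcal/mol, is small: what counts on a next step of this class computed alike is the allowance: the barrier at M06-2X/def2-TZVP with the median added came within 0.5 kcal/mol of the barrier at ωB97M-V/def2-TZVP in eight of ten or more of these steps. On this step itself 46.3 kcal/mol with the median added gives 46.8 kcal/mol, 0.3 kcal/mol from the 46.5 kcal/mol at ωB97M-V/def2-TZVP: within that allowance; without the median added the miss is 0.2 kcal/mol; this step is itself among the 55 steps counted.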